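Bonds to make and break in `NC(=O)[C@H:7]1[CH:8]=[CH:9][CH:3]=[CH:4]1>>NC(=O)[C:7]1=[CH:8][CH:9]=[CH:3][CH2:4]1`: H7-C4 forms and H7-C7 breaks. Those are the only two bonds that appear or vanish; the other four changes are changes of order inside the ring.

Note to self: read the ring off the structure. It is five-membered on both sides, with the atoms in the sequence C7, C8, C9, C3, C4 and back to C7. In the reactant C7 is the one saturated ring carbon: it carries H7 and the primary amide group, and its stereo mark in the drawing comes only from the atom labels. The double bonds sit at C8-C9 and C3-C4, with the single bond C9-C3 linking them.

Which carbon receives the hydrogen? C4, the ring neighbour of C7, so H7 travels one position along the ring. The link between those two carbons stays a single bond as drawn, the one ring link with no change.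

Then the double bonds have to shift. C4 takes on a second hydrogen and becomes the saturated ring carbon, so C3-C4 drops to a single bond. C7 gives up its hydrogen and needs a new partner, so C7-C8 rises to a double bond. C8-C9 drops to a single bond, and C9-C3 rises to a double bond. Counting around the ring, each carbon ends with four bonds.

In the product the double bonds stand at C7-C8 and C9-C3, with C8-C9 as the single bond linking them. The ring still holds two double bonds, and the product is an isomer of the reactant. C7 has no hydrogen now and bears the amide group on a ring double bond. C4 is a methylene carbon, one of its two hydrogens being H7, and the ring has no stereocentre. C8, C9 and C3 keep one hydrogen each. The amide group takes no part: none of its atoms carries a label. All six changes belong to one and the same step, a single saddle point connecting the two minima.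

Energies are electronic, at B3LYP-D3(BJ)/def2-SVP; the barrier is counted from the minimum at the reactant end of the path; each number in a solvent rests on single points at the gas-phase geometries and is set against the gas phase; 0.5 kcal/mol or less counts as about the same. For this step the calculation finds a barrier of 22.7 kcal/mol in the gas phase. The conductor-like model lowers the barrier by 0.7 kcal/mol in acetonitrile and lowers it by 0.4 kcal/mol in toluene: the second counts as about the same as in the gas phase. SMD lowers the barrier by 1.1 kcal/mol in acetonitrile and lowers it by 0.5 kcal/mol in toluene: the second counts as about the same as in the gas phase. The conductor-like model and SMD lie within 0.5 kcal/mol of each other in the barrier, for each solvent. The charges are IAO charges. As drawn, the named atoms are the ring carbons C7, C8, C9, C3 and C4 and the migrating hydrogen H7, and the bonds that change at them are H7-C4, H7-C7, C7-C8, C9-C3, C8-C9 and C3-C4. At the transition state the named atoms bear 0.17 e more charge, signs aside, than at the reactant end of the path. Of every 100 of the 2,962 steps computed alike whose named atoms bear over 0.10 e more charge, signs aside, at the transition state, acetonitrile in the conductor-like model lowers the barrier in 71, leaves it about the same in 20 and raises it in 9: this step is one of the 71 with the lower barrier; in SMD acetonitrile lowers this step's barrier.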